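`CO[B:2](OC)[C:1](C)(C)[C:9](C#N)=[O:4]>>CO[B:2](OC)[O:4][C:9](C#N)=[C:1](C)C`

`CC[C:9](=[O:4])[C:1](C)(C)[B:2](OC)OC>>CC[C:9]([O:4][B:2](OC)OC)=[C:1](C)C`

Read from left to right, both reactions drawn here are of one class: each is a 1,3-shift of boron from carbon to oxygen in an alpha-boryl ketone.

The one change between the two drawings is the group on C9: the cyano member has a cyano group there, the ethyl member an ethyl group. In the cyano member, C9 is bonded to the carbon of the cyano group; in the ethyl member, it is bonded to the methylene carbon of the ethyl group. The rest of the two molecules is the same. C9 is a carbonyl carbon, double-bonded to O4. Its other neighbour is C1, which carries two methyl groups and the boron atom B2. B2 also holds two methoxy groups.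

In both reactions, B2-O4 forms and B2-C1 breaks. The C1-C9 bond rises to a double bond, and C9-O4 drops to a single bond. The changed group sits on C9, an atom in neither B2-O4 nor B2-C1, but directly bonded to C1 and O4, the atoms that bond to boron at the start and at the end.

Each reaction is a rearrangement of one molecule, so nothing enters or leaves. Each product is an alkene with two methyl groups on C1. C9 carries the cyano or ethyl group and is joined through O4 to B2, which now holds three oxygen atoms.

The numbers compared are barriers at B3LYP-D3(BJ)/def2-SVP in the gas phase; no structure is optimised anew for the other kind of energy: geometries and harmonic frequencies are those of B3LYP-D3(BJ)/def2-SVP; no lower barrier is named where the two lie within 1.0 kcal/mol; both members' barriers are counted from the reactant at its lowest located minimum; a free energy here means 298.15 K and an ideal gas at 1 atm for every molecule.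

In electronic energy, the cyano member has a barrier of 30.4 kcal/mol and the ethyl member one of 26.5 kcal/mol, a gap of 3.9 kcal/mol with the ethyl member as the lower.

For the cyano member the barrier in free energy is 29.2 kcal/mol, for the ethyl member it is 25.0 kcal/mol; the gap is 4.2 kcal/mol, and the lower barrier is the ethyl member's.

Between electronic energy and free energy the two barriers move by -1.2 kcal/mol (the cyano member) and -1.5 kcal/mol (the ethyl member); the gap, the ethyl member's barrier less the cyano member's, goes from -3.9 kcal/mol to -4.2 kcal/mol: a move of 0.3 kcal/mol.

Over 30 counted pairs, made of 35 reactions of this class, the sizes of the moves have these medians: 1.4 kcal/mol for a barrier, 1.0 kcal/mol for a gap; for eight of ten gaps the move is 2.0 kcal/mol or less; of the 23 pairs with a called gap in electronic energy the order is the same in free energy for 19, the other way round for none and too close to call for 4; this pair is among those counted.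

Turning to a further pair of the class, take the gap in electronic energy as the estimate of the gap in free energy, usually to within 2.0 kcal/mol; a single barrier moves further, though by less than twice as much: 1.4 kcal/mol in the median against 1.0 kcal/mol; what is counted is what the change of the kind of energy does to a pair's gap, not the error of the harmonic treatment.

Worked on this pair: a move of 0.3 kcal/mol, within the allowance of 2.0 kcal/mol; the order of the two holds, with the ethyl member the lower in electronic energy as in free energy.

How often such an estimate holds was counted on some computed cases of the class; for further cases it may hold less often.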